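We start with the bonds and write the step on the board, a cobalt hydride holding a side-on alkene: `[CoH:3]<-1(<-[C-]#[O+])(<-[C-]#[O+])(<-[P:1](c2ccccc2)(c2ccccc2)c2ccccc2)<-[CH:4](=[CH2:5]1)CC(C)(C)/C=C1/C(=O)CC[C@H]1C(=C)C>>[Co:3](<-[C-]#[O+])([C@H:4](CC(/C=C1/C(CC[C@H]1C(=C)C)=O)(C)C)[CH3:5])(<-[C-]#[O+])<-[P:1](c1ccccc1)(c1ccccc1)c1ccccc1`. C5-H3 forms, and Co3-H3 and Co3-C5 pass into an agostic contact. The change drawn is an insertion of an alkene into a cobalt-hydrogen bond that gives the branched alkyl. At the start Co3 bears triphenylphosphine and two carbon monoxide ligands. The alkene is C4-C5, with C5 a terminal methylene and C4 carrying the chain, and that chain ends in a cyclopentanone with an exocyclic alkene and an isopropenyl group. The alkene starts lined up with the bond from Co3 to H3. At the start P1 stands beside H3 on Co3, and at the end it still stands beside H3. In the drawn end, C5 is a methyl group, and C4 bears Co3, that methyl group and the chain. The energies and coordinates rest on a neural network potential named OrbMol v2; OrbMol v2 imitates ωB97M-V/def2-TZVPD, and a small network trained at that level on similar steps corrected energies and geometries alike. The complex was taken as a singlet throughout.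

The forecaster had the structures, the type of step, the method and a remark on the start, and no number. The forecaster read the start as a crowded, electron-rich hydride whose aligned alkene needed little reorganisation, and it judged the hydrogen transfer to C5 easy. It reasoned that the carbon monoxide ligands kept the hydrogen mobile, while the phosphine pushed electron density into the alkene and made its release slightly costly. It expected the secondary alkyl at C4, beside the branched chain and the large phosphine, to pay for crowding in the saddle region and in the product, and it settled on a modest barrier. It judged that the new carbon-hydrogen and cobalt-carbon bonds only partly repaid the lost cobalt-hydrogen bond and the alkene's hold on the metal, and it expected an agostic hydrogen to lean into the open site, leaving the step slightly uphill. For the saddle point it pictured a cyclic arrangement of Co3, H3, C5 and C4, with H3 bridging but still nearer cobalt, Co3-H3 stretched only modestly and C5-H3 still long.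

Now we turn to the calculation. How tall is the climb? Gas-phase electronic energy is meant, measured from the first minimum. The first minimum faces a barrier that comes to 1.5 kcal/mol, and the second minimum faces a barrier that comes to 8.0 kcal/mol for the way back. A single starting conformer lies behind the barrier. The second minimum sits 6.5 kcal/mol below the first. We set these beside the forecast. The guess of 8.0 kcal/mol for the barrier lay 6.5 kcal/mol too high, and for the end minus the start the guess came to 3.0 kcal/mol, 9.5 kcal/mol too high.

Let us follow the hydrogen across the step. C5-H3 passes from 1.64 Å in the transition state to 1.17 Å in the second minimum, and in the first minimum Co3-H3 is 1.47 Å, at the saddle point 1.50 Å, in the second minimum 1.71 Å. Now we look at the carbons and the cobalt. At the saddle point Co3-C5 measures 2.13 Å; it is 2.21 Å in the first minimum and 2.18 Å in the second minimum, and at the saddle point Co3-C4 is 2.09 Å, in the second minimum 1.96 Å. Next we check the alkene and the phosphine. C4-C5 is 1.36 Å in the first minimum, 1.40 Å in the transition state and 1.50 Å in the second minimum, and at the saddle point Co3-P1 comes to 2.19 Å; it is 2.17 Å in the first minimum and 2.23 Å in the second minimum. We mark one angle too: the angle C4-Co3-H3 is 89° at the saddle point. Look again at the second minimum. It is not drawn, but at the end H3 and C5 are still held by Co3, an agostic contact. We hold the forecast lengths against the calculated ones. For C5-H3 at the transition state the forecast came to 1.62 Å, 0.02 Å too short, and for Co3-H3 at the transition state the guess was 1.54 Å, 0.04 Å too long.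

Before we wipe the board, we list the limits. One barrier of the step, forward or back, is near the error of the method, and zero-point energy is missing from the electronic energies, and a hydrogen moves in this step. Forms with the ligands rearranged were not computed, and no other reactive group of the molecule was examined. The other steps of the cycle were not computed. The drawing fixed which carbon ends on cobalt, and the calculation did not choose it.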